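`N#Cc1cccc([C:1](=[O:5])[N-:8][N+:9]#[C:3]c2ccccc2)c1`

The bonds to make and to rework are C3-O5, C1-O5, N8-C1 and C3-N9, all in this reaction: `N#Cc1cccc([C:1](=[O:5])[N-:8][N+:9]#[C:3]c2ccccc2)c1>>N#Cc1cccc(-[c:1]2[o:5][c:3](-c3ccccc3)[n:9][n:8]2)c1`. As drawn, from left to right, this step is a ring closure of an N-acyl nitrile imine to a 1,3,4-oxadiazole.

Start with the left side. The starting material, `N#Cc1cccc([C:1](=[O:5])[N-:8][N+:9]#[C:3]c2ccccc2)c1`, is an open chain of atoms between two benzene rings. A benzene ring with a cyano group is joined to the carbonyl carbon C1, and the cyano group stands meta to that link. C1 holds a double bond to O5 and a single bond to N8. N8 carries a formal negative charge and is bonded to N9, which carries a formal positive charge. N9 is triply bonded to C3, and C3 bears a plain phenyl group. The molecule as a whole is neutral, with its two opposite charges on neighbouring nitrogens.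

Now the changes. Reading along the chain, O5, C1, N8, N9 and C3 make a run of five atoms, so joining its two ends closes a ring. The one new bond is C3-O5, between the carbonyl oxygen and the carbon at the other end of the run. Nothing breaks in this step. The other three bonds change order, taking the ring written with localised double bonds: C1-O5 drops to a single bond, N8-C1 rises to a double bond, and C3-N9 drops from a triple to a double bond. No hydrogen moves and no atom leaves, so the two structures are isomers.

The product, `N#Cc1cccc(-[c:1]2[n:8][n:9][c:3](-c3ccccc3)[o:5]2)c1`, has a new five-membered ring in which O5 bridges C1 and C3, with both formal charges gone. C1 now bears the cyanophenyl group as a ring carbon, and C3 bears the phenyl group in the same way.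

Both barriers count from the reactant at its lowest located minimum, at B3LYP-D3(BJ)/def2-SVP in the gas phase, with geometries and harmonic frequencies of that level; in this class one molecule passes through the saddle point. The energy that vibrations keep at absolute zero, the zero-point energy, differs between starting point and saddle point: that difference is added. A correction of -0.5 kcal/mol leads from 6.9 kcal/mol in electronic energy to 6.4 kcal/mol with zero-point energy. In the 97 reactions counted for this class the median correction is -0.4 kcal/mol, four in five from -0.5 kcal/mol to -0.3 kcal/mol. Taking 0.4 kcal/mol off the electronic barrier of each of these reactions gave the one with zero-point energy to within 0.1 kcal/mol in at least four cases in five: the margin to keep. What the median correction gives here, 6.5 kcal/mol, misses the computed 6.4 kcal/mol by 0.1 kcal/mol: inside the margin.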